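The bonds to be made in `[CH2:2]=[N+:1]=[N-:9].COC(OC)[C:6]#[CH:7]>>COC(OC)[C:6]1=[CH:7][N:9]=[N:1][CH2:2]1` are C2-C6 and N9-C7. C2 is the methylene end of the diazo compound and N9 its terminal nitrogen; C6 is the alkyne carbon that carries the carbon with two methoxy groups, and C7 is the alkyne carbon that bears hydrogen. No bond is drawn as breaking outright: C2-N1 drops to a single bond, and C6-C7, triple on the left, is drawn double on the right. Closing both new bonds joins C2, N1, N9, C7 and C6 into the five-membered ring of the product. The step drawn here, read from left to right, is a 1,3-dipolar cycloaddition of a diazo compound to an alkyne.

The saddle point and the minima on both sides were optimised at B3LYP-D3(BJ)/def2-SVP in the gas phase, and each further level discussed below is a single point on those structures. Two questions stay open. How high is the barrier at each of these levels, and how large is the reaction energy? And how far does each level stand from the one that supplied the structures?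

Start with the level of the structures. Unless something else is named, an energy here is an electronic energy at B3LYP-D3(BJ)/def2-SVP in the gas phase and a barrier is counted from the separated molecules. For this saddle point the calculation finds a barrier that comes to 10.1 kcal/mol in electronic energy above the separated molecules at B3LYP-D3(BJ)/def2-SVP in the gas phase. Over the whole step there is a reaction energy that comes to -58.0 kcal/mol in electronic energy between the separate, relaxed molecules of the two sides at B3LYP-D3(BJ)/def2-SVP in the gas phase.

A first single point leaves out the dispersion term and keeps the basis set, with a barrier that comes to 15.7 kcal/mol in electronic energy above the separated molecules at B3LYP/def2-SVP//B3LYP-D3(BJ)/def2-SVP in the gas phase as its result. The same level carries a reaction energy that comes to -52.6 kcal/mol in electronic energy between the separate, relaxed molecules of the two sides at B3LYP/def2-SVP//B3LYP-D3(BJ)/def2-SVP in the gas phase. What part does the dispersion term play in the barrier? At B3LYP-D3(BJ)/def2-SVP, in electronic energy, the D3(BJ) dispersion term lowers the barrier, counted from the separated molecules, by 5.6 kcal/mol.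

Next the basis set is exchanged while the dispersion-corrected functional stays, and the calculation now has a barrier that comes to 8.8 kcal/mol in electronic energy above the separated molecules at B3LYP-D3(BJ)/6-31G(d)//B3LYP-D3(BJ)/def2-SVP in the gas phase. That level also carries a reaction energy that comes to -62.2 kcal/mol in electronic energy between the separate, relaxed molecules of the two sides at B3LYP-D3(BJ)/6-31G(d)//B3LYP-D3(BJ)/def2-SVP in the gas phase. Set against B3LYP-D3(BJ)/def2-SVP, B3LYP-D3(BJ)/6-31G(d)//B3LYP-D3(BJ)/def2-SVP lowers the barrier, counted from the separated molecules, by 1.3 kcal/mol; both barriers are in electronic energy in the gas phase.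

Then the functional is exchanged on that same basis set, which brings a barrier that comes to 11.4 kcal/mol in electronic energy above the separated molecules at M06-2X/6-31G(d)//B3LYP-D3(BJ)/def2-SVP in the gas phase. Its companion for the whole step is a reaction energy that comes to -63.7 kcal/mol in electronic energy between the separate, relaxed molecules of the two sides at M06-2X/6-31G(d)//B3LYP-D3(BJ)/def2-SVP in the gas phase. Set against B3LYP-D3(BJ)/def2-SVP, M06-2X/6-31G(d)//B3LYP-D3(BJ)/def2-SVP raises the barrier, counted from the separated molecules, by 1.3 kcal/mol; both barriers are in electronic energy in the gas phase.

The remaining level exchanges functional and basis set at once and yields a barrier that comes to 16.0 kcal/mol in electronic energy above the separated molecules at ωB97X-D/def2-TZVP//B3LYP-D3(BJ)/def2-SVP in the gas phase. It carries as well a reaction energy that comes to -58.5 kcal/mol in electronic energy between the separate, relaxed molecules of the two sides at ωB97X-D/def2-TZVP//B3LYP-D3(BJ)/def2-SVP in the gas phase. Set against B3LYP-D3(BJ)/def2-SVP, ωB97X-D/def2-TZVP//B3LYP-D3(BJ)/def2-SVP raises the barrier, counted from the separated molecules, by 5.9 kcal/mol; both barriers are in electronic energy in the gas phase.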